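Let us put the reactant on the board, `C[CH:7](C#N)[CH:6](O)[N:2]=[CH2:3]`, and read what sits where. C6 is a saturated carbon with four different neighbours: a hydroxyl group, the hydrogen H6, the nitrogen N2 and the carbon C7. N2 is doubly bonded to the methylene carbon C3. C7 carries a methyl group, a cyano group and a hydrogen of its own. On the product side we have two molecules, `[H]/[O+]=[C-:6]\[N:2]=[CH2:3]` and `C[CH2:7]C#N`. Reading across, the C6-C7 bond breaks, the C6-H6 bond breaks, and a new bond C7-H6 forms. The three reacting atoms C6, C7 and H6 make a ring of three at the transition state. C6 ends up with only two neighbours, the oxygen and N2, and C7 leaves as part of a closed-shell nitrile.

What would one expect from these drawings alone? The forecaster reasoned that C7 in the reactant would have nothing with which to accept H6. It thought that the carbon-carbon bond should therefore stretch considerably, and that only then could H6 swing across. From that the forecaster concluded that the carbon-carbon cleavage would come ahead of the loss of the hydrogen from C6, and that the path would show one transition state but two recognizable stages. On the energy, the forecaster argued that a good single bond would be destroyed and that the divalent carbon left behind should be costly despite its oxygen and nitrogen neighbours. It reasoned that the cyano group and the heteroatoms would help without making up for the lost bonding. The forecaster inferred that such a costly step should have a transition state close to the products.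

Now we walk the path. Two conventions before we start: charges are IAO charges and bond orders are Wiberg bond orders in the IAO basis, and unless something else is named, an energy here is an electronic energy at B3LYP-D3(BJ)/def2-SVP in the gas phase, and a barrier is counted from the minimum at the reactant end of the path.

We look at the triangle near the start of the stretch, and ask where H6 sits and how long the carbon-carbon bond is. By the calculation, 4% into the stretch of the path in which the bonds change, the electronic energy at B3LYP-D3(BJ)/def2-SVP in the gas phase stands at 23.0 kcal/mol above the minimum at the reactant end of the path; C7-H6 is 2.40 Å long (bond order 0.00), C6-H6 is 1.10 Å long (0.92), C6-C7 is 1.93 Å long (0.75).

Where does the top lie? By the calculation, the transition state lies at 60% of the stretch of the path in which the bonds change. On its position: the blind forecast that the transition state would be late does not hold: judged by how far the bond changes have come, the transition state is central.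

Which of the two bonds at C6 goes, and when? For the carbon-carbon bond, C6-C7 is half changed at 36% of the stretch of the path in which the bonds change. For the bond to hydrogen, C6-H6 is half changed at 63% of that stretch. On the sequence: the blind forecast that C6-C7 would change before C6-H6 along the path holds: along the path C6-C7 changes before C6-H6. On the shape of the path: the forecast that the path would run in two stages does not hold: the path has a single stage.

How high is the top? The calculation yields a 64.4 kcal/mol barrier in electronic energy above the minimum at the reactant end of the path at B3LYP-D3(BJ)/def2-SVP in the gas phase. Beside it, on the same geometries, stands a 75.4 kcal/mol barrier in electronic energy above the minimum at the reactant end of the path at ωB97M-V/def2-TZVP//B3LYP-D3(BJ)/def2-SVP in the gas phase. On the height: the blind forecast of 65.0 kcal/mol for the barrier in electronic energy above the minimum at the reactant end of the path at B3LYP-D3(BJ)/def2-SVP in the gas phase came out 0.6 kcal/mol too high, which counts as a hit.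

What remains is the far end, where we look at the same three distances once again and at where the energy stands with the two fragments apart. The calculation has it that 100% into the stretch of the path in which the bonds change, the electronic energy at B3LYP-D3(BJ)/def2-SVP in the gas phase stands at 47.5 kcal/mol above the minimum at the reactant end of the path; C7-H6 is 1.11 Å long (bond order 0.86), C6-H6 is 2.05 Å long (0.05), C6-C7 is 2.88 Å long (0.03).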